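`CC(=O)N(C)c1cccc[c:1]1-[c:7]1[n:2][o:3][c:9](=O)[o:6]1>>CC(=O)N(C)c1cccc[c:1]1[N:2]=[C:7]=[O:6].O=[C:9]=[O:3]`

`O=[c:9]1[o:3][n:2][c:7](-[c:1]2ccccc2Cc2ccccc2)[o:6]1>>O=[C:9]=[O:3].c1ccc(Cc2cccc[c:1]2[N:2]=[C:7]=[O:6])cc1`

Taken from left to right as drawn, the one reaction is a loss of carbon dioxide from a dioxazolone to an isocyanate (the Lossen type) and so is the other.

Same in the acetyl(methyl)amino member and the benzyl member: the left-hand side is one molecule, a benzene ring that carries at C1 a five-membered ring of C7, N2, O3, C9 and O6, attached through C7. C9 also holds a carbonyl oxygen outside that ring. The right-hand side is two molecules in each reaction. One is carbon dioxide, made of C9, O3 and that carbonyl oxygen. The other is the aryl isocyanate, where C1 holds N2, N2 is double-bonded to C7, and C7 is double-bonded to O6.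

Bond changes, the same for both members: C1-N2 is the new bond. C1-C7, N2-O3 and C9-O6 are lost, and with them the five-membered ring is gone. C7-O6 rises to a double bond, and O3-C9 does too.

The one changed group stands on the benzene ring. The acetyl(methyl)amino member has an acetyl(methyl)amino group there, attached through its own nitrogen, which is a different atom from N2. The benzyl member has a benzyl group there, attached through its methylene carbon. Each group sits on the ring carbon next to C1, on both sides of the reaction. That makes it a neighbour of an atom whose bonds change: C1 holds C7 on the left-hand side and N2 on the right-hand side. No bond within the group forms or breaks.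

A reaction energy is, for both members, the difference between the separate, relaxed molecules of the two sides, left-hand side subtracted from right-hand side; a difference of 1.0 kcal/mol or less is too close to call; above that, the lower reaction energy is the more negative or less positive one; the four reaction energies are electronic energies, computed for the gas phase; reactants and products keep the structures optimised at B3LYP-D3(BJ)/def2-SVP, at whichever level their energy is computed.

The acetyl(methyl)amino member has a reaction energy of -45.2 kcal/mol at B3LYP-D3(BJ)/def2-SVP, the benzyl member one of -42.9 kcal/mol: a difference of 2.3 kcal/mol, and the acetyl(methyl)amino member lies lower.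

Taken at B3LYP-D3(BJ)/def2-TZVP, the reaction energy is -49.2 kcal/mol in the acetyl(methyl)amino member's case and -46.5 kcal/mol in the benzyl member's: the acetyl(methyl)amino member is lower in reaction energy by 2.7 kcal/mol.

Subtracting the acetyl(methyl)amino member's reaction energy from the benzyl member's gives the energy of a formal exchange: the benzyl member's reaction forwards, the acetyl(methyl)amino member's backwards.

Putting B3LYP-D3(BJ)/def2-TZVP in place of B3LYP-D3(BJ)/def2-SVP shifts the acetyl(methyl)amino member's reaction energy by -4.0 kcal/mol and the benzyl member's by -3.6 kcal/mol; that takes the difference from +2.3 kcal/mol to +2.7 kcal/mol: a change of 0.4 kcal/mol.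

For this class the count runs over 269 pairs, which draw on 190 reactions: by size, reaction energies shift by 3.8 kcal/mol in the median and differences change by 0.1 kcal/mol; eight in ten differences change by no more than 0.3 kcal/mol; a lower member is named at B3LYP-D3(BJ)/def2-SVP in 104 pairs; at B3LYP-D3(BJ)/def2-TZVP that member stays lower in 101, gives way in none, and the call is too close in 3; that count includes this pair.

For one more pair from the class, the difference at B3LYP-D3(BJ)/def2-SVP is kept as the estimate at B3LYP-D3(BJ)/def2-TZVP, with 0.3 kcal/mol either way covering eight cases out of ten; the ranking is kept in 101 of 104 ranked pairs; one reaction energy alone shifts by 3.8 kcal/mol in the median, at least double the 0.1 kcal/mol of a difference; agreement between the two settings is counted; the accuracy of either level is a separate matter.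

This pair: a change of 0.4 kcal/mol in the difference, outside the 0.3 kcal/mol that covers eight pairs in ten; and the acetyl(methyl)amino member keeps the lower reaction energy from B3LYP-D3(BJ)/def2-SVP to B3LYP-D3(BJ)/def2-TZVP.

How often such an estimate holds was counted on some computed cases of the class; for further cases it may hold less often.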